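Notes to self on the addition of `N=O` to `C=O`, giving `CON=O`. With labels: `[O:9]=[CH2:5].O=[NH:6]>>O=[N:6][O:9][CH3:5]`.

Start with what sits where. In `[O:9]=[CH2:5]` the carbon C5 carries two hydrogens and is double-bonded to O9; nothing else is attached. In `O=[NH:6]` the nitrogen N6 carries one hydrogen, H6, and a double-bonded oxygen that keeps its place throughout. In the product, N6 is bonded to O9, O9 is bonded to C5, and C5 now has three hydrogens, the former H6 among them.

So the bookkeeping is short. C5-H6 forms. O9-N6 forms. N6-H6 breaks. C5-O9 drops to a single bond. The four reacting atoms C5, O9, N6 and H6 close a ring of four atoms at the transition state, with H6 passed from nitrogen to carbon across it.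

Questions to carry along the path. Is there one stage or are there several? Does the hydrogen leave N6 as it arrives at C5, or is there a gap between the two events? Where on the path does the transition state lie? How high is the barrier? And where do the atoms stand once the top has been passed?

Conventions, so I do not have to look them up again: bond orders are Wiberg bond orders in the IAO basis; and unless something else is named, an energy here is an electronic energy at B3LYP-D3(BJ)/def2-SVP in the gas phase, and a barrier is counted from the complex of the two partners.

On the overall shape, the path runs in one stage. For the hydrogen hand-over, along the path N6-H6 and C5-H6 change together. To pin that down for each bond: N6-H6 reaches half of its change at 28% of the stretch of the path in which the bonds change, and C5-H6 reaches half of its change at 29% of that stretch. The heavy-atom bond has its own mark: O9-N6 reaches half of its change at 39% of that stretch.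

Now the location of the top: the transition state comes at 28% of that stretch. The thing to look at there is H6 between its two neighbours, and the gap between O9 and N6: 28% into the stretch of the path in which the bonds change, the electronic energy at B3LYP-D3(BJ)/def2-SVP in the gas phase stands at 27.8 kcal/mol above the complex of the two partners; C5-H6 is 1.39 Å long (bond order 0.42), O9-N6 is 2.05 Å long (0.37), N6-H6 is 1.41 Å long (0.44). By the measure of bond progress, judged by how far the bond changes have come, the transition state is central.

The height of the step comes out as a 27.8 kcal/mol barrier in electronic energy above the complex of the two partners at B3LYP-D3(BJ)/def2-SVP in the gas phase. On the same geometries the second method gives a 34.2 kcal/mol barrier in electronic energy above the complex of the two partners at ωB97M-V/def2-TZVP//B3LYP-D3(BJ)/def2-SVP in the gas phase.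

Next, a point on the product side of the top. What to check here is how the former H6 is held by C5 and by N6, and what O9-N6 looks like beside them: 50% into the stretch of the path in which the bonds change, the electronic energy at B3LYP-D3(BJ)/def2-SVP in the gas phase stands at 17.0 kcal/mol above the complex of the two partners; C5-H6 is 1.14 Å long (bond order 0.84), O9-N6 is 1.92 Å long (0.62), N6-H6 is 1.87 Å long (0.09).

What remains to look at is the end of the stretch. Here the numbers to read are the O9-N6 length and the energy relative to the starting complex: 98% into that stretch the energy stands at -3.2 kcal/mol; C5-H6 is 1.11 Å long (bond order 0.94), O9-N6 is 1.51 Å long (0.89), N6-H6 is 2.23 Å long (0.02).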